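Which groups sit on the reacting atoms of `CO/[C:3](=[N:5]\C)[N-:6][N+:8]#[C:1]C1CCCC1>>CO[c:3]1[n:5](C)[c:1](C2CCCC2)[n:8][n:6]1`? N5 carries a methyl group, C3 a methoxy group, and C1 a cyclopentyl group. As drawn, from left to right, this step is a ring closure of an N-imidoyl nitrile imine to a 4H-1,2,4-triazole.

How are these atoms linked in the reactant? They form an open chain of five atoms. C1 is triply bonded to N8, N8 is singly bonded to N6, N6 is singly bonded to C3, and C3 is doubly bonded to N5. The formal charges stand side by side in the chain, the positive one on N8 and the negative one on N6.

Which bonds change? One bond forms: C1-N5 joins the two ends of the chain. C3-N5 drops to a single bond, N6-C3 rises to a double bond, and C1-N8 drops from a triple bond to a double bond.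

What is new in the product `CO[c:3]1[n:6][n:8][c:1](C2CCCC2)[n:5]1C`? It has a five-membered ring and no formal charges, and N5 now bears three carbons: those of its methyl group, C3 and C1.

Gas phase, electronic energies, barriers from the reactant at its lowest located minimum; the geometries come from B3LYP-D3(BJ)/def2-SVP.

-0.6 kcal/mol: by so much this step's barrier moves from B3LYP-D3(BJ)/def2-SVP, 6.0 kcal/mol, to B3LYP-D3(BJ)/def2-TZVP, 5.4 kcal/mol.

In its class the 65 steps computed alike have a median move of -0.2 kcal/mol; between -0.5 kcal/mol and +0.2 kcal/mol fall eight of ten moves: this step lies under the lower end of that span.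

Little comes from the class's median move, -0.2 kcal/mol, so look to the allowance; the barrier at B3LYP-D3(BJ)/def2-TZVP of a next step computed alike is estimated by its barrier at B3LYP-D3(BJ)/def2-SVP with the class's median added, give or take 0.4 kcal/mol: the sum lay that near in eight of ten or more of the steps counted.

If nothing is added, this step's barrier at B3LYP-D3(BJ)/def2-SVP is 0.6 kcal/mol off the one at B3LYP-D3(BJ)/def2-TZVP; adding the median gives 5.8 kcal/mol and leaves 0.4 kcal/mol: within the allowance; the allowance is the longer of the span's two sides from the median, so a step beyond the end nearer the median can still lie within the allowance.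

This step belongs to the 65 steps counted.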